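Which groups sit on or next to the reacting atoms of this reaction, `O=[C:4]1[CH:7]=[C:1](c2ccco2)[C@@H:8]1F>>O=[C:4]=[CH:7]/[C:1](c1ccco1)=[CH:8]\F`? You find a fluorine, a furan ring and a carbonyl oxygen. As drawn, from left to right, this step is an electrocyclic ring opening of a cyclobutenone to a vinylketene. Now take the left side, `O=[C:4]1[CH:7]=[C:1](c2ccco2)[C@@H:8]1F`. What is this molecule? It is a ring of four carbons, C4, C7, C1 and C8, with the carbonyl group at C4 and a ring double bond between C7 and C1. C1 carries the furan ring, joined through the carbon next to the furan oxygen. C7 carries one hydrogen. C8 carries the fluorine and one hydrogen, and it is a stereocentre as drawn. And the right side, `O=[C:4]=[CH:7]/[C:1](c1ccco1)=[CH:8]\F`? It is an open chain: C4 holds the oxygen and is doubly bonded to C7, C7 is joined to C1, and C1 is doubly bonded to C8. Which bond is gone? C4-C8 breaks. Which bonds are new? Between atoms that were apart, there are none. C4-C7 rises to a double bond, C1-C8 rises to a double bond, and C7-C1 drops to a single bond. The fluorine now stands on C8 as an alkene carbon, and the drawing gives that double bond a set configuration. Reaction energies are differences between the reactant and the product, each at its lowest located minimum; both levels are run on one set of geometries, from B3LYP-D3(BJ)/def2-SVP; electronic energies in the gas phase are used throughout. The reaction energy of this step is -1.6 kcal/mol at B3LYP-D3(BJ)/def2-SVP, -1.3 kcal/mol at B3LYP-D3(BJ)/def2-TZVP: a shift of +0.3 kcal/mol. For this class (919 counted steps), the median shift is -1.8 kcal/mol, with eight of ten between -2.9 kcal/mol and -0.7 kcal/mol; among those counted, this step lies over that span. For a further step in this class, take 1.8 kcal/mol off the value at B3LYP-D3(BJ)/def2-SVP, and the result estimates its reaction energy at B3LYP-D3(BJ)/def2-TZVP; the margin is 1.1 kcal/mol, that span's farthest reach from its median; the margin is on the shift between the two levels alone, not on how accurate either level is. On this step: -1.6 kcal/mol less 1.8 kcal/mol gives -3.4 kcal/mol, where B3LYP-D3(BJ)/def2-TZVP gives -1.3 kcal/mol; the difference, 2.1 kcal/mol, is outside the margin.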